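In `[CH3:5][OH:1].CC(C)(c1cccc(Cl)c1)[CH:3]=[O:4]>>[CH2:5]=[O:1].CC(C)(c1cccc(Cl)c1)[CH2:3][OH:4]`, the bonds that have to be made are H5-C3 and H1-O4, and the bonds that have to be broken are H5-C5 and O1-H1. As drawn, from left to right, this step is an uncatalysed transfer of two hydrogens from an alcohol to a carbonyl group.

Six named atoms take part: C5, O1, H1 and H5 in the alcohol, C3 and O4 in the carbonyl partner. The alcohol is methanol, `[CH3:5][OH:1]`. Its carbon, C5, carries three hydrogens, one of which is the named H5, and its oxygen, O1, carries the hydroxyl hydrogen H1. The carbonyl partner is the aldehyde `CC(C)([CH:3]=[O:4])c1cccc(Cl)c1`. Its carbonyl carbon, C3, carries one hydrogen and is joined to a quaternary carbon. That carbon bears two methyl groups and a benzene ring, and the ring has a chlorine meta to the quaternary carbon. O4 is bonded to C3 alone, by a double bond.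

Both named hydrogens come from methanol and both end on the aldehyde. H5 passes from carbon to carbon, from C5 to C3, and H1 passes from oxygen to oxygen, from O1 to O4. C5-O1 rises to a double bond, and C3-O4 drops to a single bond. The quaternary carbon, the two methyl groups, the benzene ring and the chlorine have no bond on the list of changes, and each stands in the product as drawn in the aldehyde.

The products are formaldehyde, `[CH2:5]=[O:1]`, with its new carbon-oxygen double bond, and the primary alcohol `CC(C)([CH2:3][OH:4])c1cccc(Cl)c1`, in which C3 now bears two hydrogens, the former H5 being the new one, and O4 bears the former H1.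

On geometries from B3LYP-D3(BJ)/def2-SVP throughout: electronic energies in the gas phase, with barriers from the separated molecules. The barrier of this step: 21.5 kcal/mol at B3LYP-D3(BJ)/def2-SVP; 27.1 kcal/mol at B3LYP-D3(BJ)/def2-TZVP; the move, +5.6 kcal/mol. Among the 51 steps of its class computed alike the median move is +5.4 kcal/mol; between +4.7 kcal/mol and +6.1 kcal/mol lie eight of ten: this step lies inside that span. In eight of ten or more of these steps the class's median, added to the barrier at B3LYP-D3(BJ)/def2-SVP, gave the barrier at B3LYP-D3(BJ)/def2-TZVP to within 0.7 kcal/mol: on a next step of the class computed alike allow for that much. For this step too the sum came within the allowance: 26.9 kcal/mol, 0.2 kcal/mol from its barrier at B3LYP-D3(BJ)/def2-TZVP; taken as it is, the barrier at B3LYP-D3(BJ)/def2-SVP misses that at B3LYP-D3(BJ)/def2-TZVP by 5.6 kcal/mol; this step is one of the 51 steps counted.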